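`CC[S:3]([CH2:5][CH3:7])=[N:2]S(=O)(=O)c1c(F)c(F)c(F)c(F)c1F`

On sulfur S3 of the reactant `CC[S:3]([CH2:5][CH3:7])=[N:2]S(=O)(=O)c1c(F)c(F)c(F)c(F)c1F` sit two ethyl groups and the nitrogen N2, drawn with a double bond to S3. N2 carries no hydrogen; its other neighbour is the sulfur of a sulfonyl group, and that group bears a pentafluorophenyl ring, a six-membered carbon ring with a fluorine on each of the five carbons beyond the point of attachment. In one of the ethyl groups, the methylene carbon C5 is bonded to S3, and the methyl carbon C7 holds H7 and two further hydrogens. The step is drawn as `CC[S:3]([CH2:5][CH3:7])=[N:2]S(=O)(=O)c1c(F)c(F)c(F)c(F)c1F>>[CH2:7]=[CH2:5].CC[S:3][NH:2]S(=O)(=O)c1c(F)c(F)c(F)c(F)c1F`. The step drawn here, read from left to right, is a syn elimination of a sulfilimine over five centres, the nitrogen taking the beta hydrogen, giving an alkene and a sulfenamide. The five centres are N2, S3, C5, C7 and H7. Two bonds break: H7-C7 and C5-S3. One bond forms: H7-N2, as H7 passes from C7 to N2. C7-C5, a single bond in the reactant, rises to a double bond. The sulfur-nitrogen bond, double on the left, is drawn single on the right. The product side holds two separate molecules. One is ethene `[CH2:7]=[CH2:5]`, made up of C5 and C7 as two methylene ends. The other is the sulfenamide `CC[S:3][NH:2]S(=O)(=O)c1c(F)c(F)c(F)c(F)c1F`, in which S3 has two neighbours, the second ethyl group and N2, and N2 has three: S3, the sulfonyl sulfur and the former H7. The two levels differ in how the energy is computed, not in the structures: the geometries are those of B3LYP-D3(BJ)/def2-SVP; electronic energies in the gas phase are used throughout; each reaction energy is taken between the separate, relaxed molecules of the two sides. From M06-2X/def2-TZVP to ωB97M-V/def2-TZVP this step's reaction energy goes from 7.0 kcal/mol to 7.8 kcal/mol: a shift of +0.8 kcal/mol. Within the class, over 95 counted steps, the median shift is +1.0 kcal/mol and eight of ten fall between +0.6 kcal/mol and +1.4 kcal/mol; among those counted, this step lies inside that span. With a further step of this class in hand, the reaction energy at ωB97M-V/def2-TZVP is estimated as the one at M06-2X/def2-TZVP plus 1.0 kcal/mol; 0.4 kcal/mol is the margin (how far that span reaches from its median); the margin tells how well the one level can stand in for the other in this class, not how accurate either is. Applied to this step, the rule turns 7.0 kcal/mol into 8.0 kcal/mol (plus 1.0 kcal/mol); the value computed at ωB97M-V/def2-TZVP is 7.8 kcal/mol, a gap of 0.2 kcal/mol, inside the margin; without the median shift the two values lie 0.8 kcal/mol apart.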